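We begin with what the forecaster has on the board: the two structures, the bonds that change, and no number from the calculation. Here is the step as drawn: `F[C@@H:5]([CH2:4][CH:2]=[CH2:1])[C:9](F)=[CH2:8]>>F/[CH:5]=[C:9](/F)[CH2:8][CH2:1][CH:2]=[CH2:4]`. The step drawn here, read from left to right, is a Cope rearrangement.

Let us read the drawing together. The reactant is a chain of six carbons, running C1, C2, C4, C5, C9, C8. It has one double bond at each end, and fluorine sits on C5 and on C9. C1-C8 forms and C4-C5 breaks. C1-C2 drops to a single bond and C2-C4 rises to a double bond. At the other end C9-C8 drops to a single bond and C5-C9 rises to a double bond. C5 starts out saturated and finishes doubly bonded, still carrying its fluorine.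

Now the forecaster's line of thought. C9 is the central carbon of one allyl unit. Although a fluorine there tends, if anything, to favour a tighter, diyl-like structure, the forecaster mistakenly reasoned that it would loosen the transition state toward two more independent allyl-like fragments. It expected both partial bonds to be long for that reason. The forecaster argued that moving a fluorine onto a doubly bonded carbon would be unfavourable, and that the step would sit close to thermoneutral or slightly uphill. The forecaster concluded that the transition state would be central. It also reasoned that C4-C5 would stretch further than C1-C8, since one end of C4-C5 carries a fluorine. The forecaster judged that the supposed loosening and the lost driving force would push the barrier somewhat above that of the unsubstituted parent.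

We take the breaking bond. In the calculation we start from C4-C5 measuring 1.53 Å at the reactant end of the path and arrive at C4-C5 measuring 2.01 Å at the transition state. The forecast of 2.20 Å for C4-C5 turned out 0.19 Å too long.

Over to the other side of the ring, where the optimised structure has C1-C8 measuring 1.99 Å. The forecast of 2.10 Å for C1-C8 turned out 0.11 Å too long, which counts as a hit. At the far end of the path we reach C1-C8 measuring 1.55 Å at the product end of the path.

Lengths are one measure, and we want a second one for how far each bond has travelled. By bond order is meant the Wiberg bond order in the IAO basis, by charge the IAO charge, at B3LYP-D3(BJ)/def2-SVP. We write up a C1-C8 bond order of 0.53 at the transition state next to a C4-C5 bond order of 0.49. The two new double bonds show a C2-C4 bond order of 1.43 and a C5-C9 bond order of 1.34. The two original double bonds show a C1-C2 bond order of 1.41 and a C9-C8 bond order of 1.37. C1-C8 stands at 54% of its change in bond order, and C4-C5 stands at 50% of its change in bond order. The two forming and breaking bonds have made 52% of their change in bond order on average. To this the calculation adds a synchronicity of 0.96 at the transition state.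

The motion across the top is worth a look too. The structure carries a single imaginary frequency of 618i cm-1. C1-C8 makes up 49% of the stretching of the two forming and breaking bonds in the imaginary mode, and C4-C5 makes up 51% of the stretching of the two forming and breaking bonds in the imaginary mode.

Where on the path does this structure stand? The blind forecast that the transition state would be central holds: the transition state is central. Along the path the bonds change in one stage.

That leaves the energies. Here the level is ωB97M-V/def2-TZVP//B3LYP-D3(BJ)/def2-SVP in the gas phase, energies are told in electronic energy and a barrier is measured from the minimum at the reactant end of the path, save where something else is named. For the step as a whole we have a 4.8 kcal/mol reaction energy in electronic energy between the minima at the two ends of the path at ωB97M-V/def2-TZVP//B3LYP-D3(BJ)/def2-SVP in the gas phase.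

Now the climb. Keeping the structures of the saddle point and of the minima on both sides as B3LYP-D3(BJ)/def2-SVP gave them, the barrier in electronic energy above the minimum at the reactant end of the path in the gas phase is 35.7 kcal/mol at B3LYP-D3(BJ)/def2-SVP, 38.4 kcal/mol at M06-2X/6-311+G(d,p), 35.8 kcal/mol at PBE0-D3(BJ)/def2-SVP, 35.4 kcal/mol at PBE0-D3(BJ)/def2-TZVP and 40.8 kcal/mol at ωB97M-V/def2-TZVP. The blind forecast of 36.0 kcal/mol for the barrier in electronic energy above the minimum at the reactant end of the path at ωB97M-V/def2-TZVP//B3LYP-D3(BJ)/def2-SVP in the gas phase turned out 4.8 kcal/mol too low.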